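Both reactants are four-membered lactones with an exocyclic double bond: `O=[C:5]1[CH2:8]/[C:2](=C/OC(F)(F)F)[O:4]1` and `O=[C:5]1[CH2:8]/[C:2](=C/c2ccncc2)[O:4]1`. In each, the ring holds C2, O4, C5 and C8, with the carbonyl on C5 and a methylene at C8. C2 bears the exocyclic double bond, and the outer carbon of that bond carries the one group that differs: trifluoromethoxy in the first, 4-pyridyl in the second. The group stands on the neighbour of C2, on a carbon outside the ring.

What has to happen can be read from the drawn reaction, here for the trifluoromethoxy member: `O=[C:5]1[CH2:8]/[C:2](=C/OC(F)(F)F)[O:4]1>>O=[C:5]=[O:4].FC(F)(F)OC=[C:2]=[CH2:8]`. C8-C5 and O4-C2 break, C8-C2 rises to a double bond and C5-O4 rises to a double bond. Carbon dioxide leaves, and an allene remains with C2 at its centre.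

What should the group do to this opening? The forecaster reasoned that O4-C2 would stretch out in front and leave positive charge on C2. It reasoned, mistakenly, that this charge would spread through the exocyclic double bond onto the substituted carbon; in fact the orbital that empties on C2 lies at right angles to that π bond and is not conjugated with it. On the forecaster's premise, a group that donates density to that carbon should lower the barrier, and one that withdraws density should raise it. The forecaster judged that the oxygen lone pair of the trifluoromethoxy group would act as a weak donor. It expected the 4-pyridyl ring to withdraw density from that carbon. The forecaster concluded that the trifluoromethoxy member would have the lower barrier, and it guessed a definite gap between the two.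

The level is ωB97M-V/def2-TZVP//B3LYP-D3(BJ)/def2-SVP in the gas phase and the energies are given in electronic energy, unless something else is named; a barrier is counted from the reactant at its lowest located minimum. The blind forecast that the trifluoromethoxy member would have the lower barrier does not hold: the barrier in electronic energy above the reactant at its lowest located minimum at ωB97M-V/def2-TZVP//B3LYP-D3(BJ)/def2-SVP in the gas phase for the trifluoromethoxy member, 58.8 kcal/mol, is higher than that for the 4-pyridyl member, 53.6 kcal/mol. On the size of the gap, the blind forecast of 3.0 kcal/mol for the gap by which the trifluoromethoxy member would lie below the other, both barriers taken in electronic energy above the reactant at its lowest located minimum at ωB97M-V/def2-TZVP//B3LYP-D3(BJ)/def2-SVP in the gas phase, came out 8.2 kcal/mol too large.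

How far apart do the two members stand? In the calculation, the barrier in electronic energy above the reactant at its lowest located minimum at ωB97M-V/def2-TZVP//B3LYP-D3(BJ)/def2-SVP in the gas phase of the 4-pyridyl member lies 5.2 kcal/mol below that of the trifluoromethoxy member. And at the level of the geometries? The barrier in electronic energy above the reactant at its lowest located minimum at B3LYP-D3(BJ)/def2-SVP in the gas phase for the 4-pyridyl member, 49.3 kcal/mol, is lower than that for the trifluoromethoxy member, 54.5 kcal/mol.

Now the transition states. The group stands next to C2, and O4-C2 is the breaking bond at that atom; C8-C5 is the other one. The charges are IAO charges and the bond orders are of Wiberg's kind, in the IAO basis, at B3LYP-D3(BJ)/def2-SVP. The optimised structures give the same order in each: O4-C2 is further along than C8-C5 at the transition state of the trifluoromethoxy member, and at the transition state of the 4-pyridyl member, C8-C5 is less advanced than O4-C2.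

How evenly do the bonds change? The synchronicity at the transition state of the trifluoromethoxy member, 0.82, is larger than that at the transition state of the 4-pyridyl member, 0.69.

Where on the path does the saddle point stand? The transition state is late in both members. And the remaining measures of progress? The two members are about the same in the mean share of their change in bond order that the two breaking bonds have made, the charge on C8 and the charge on C5, all at the transition state.

Where does the step end? The reaction energy in electronic energy between the separate, relaxed molecules of the two sides at ωB97M-V/def2-TZVP//B3LYP-D3(BJ)/def2-SVP in the gas phase for the trifluoromethoxy member, 0.4 kcal/mol, and that for the 4-pyridyl member, 0.7 kcal/mol, are about the same.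

That leaves the two atoms of the bond nearest the group. At C2 the calculation finds that the charge on C2 at the transition state of the 4-pyridyl member, 0.23 e, is more positive than that at the transition state of the trifluoromethoxy member, 0.17 e. At the other end of the bond, the charge on O4 at the transition state of the 4-pyridyl member, -0.52 e, is more negative than that at the transition state of the trifluoromethoxy member, -0.47 e.

Does the charge on O4 at the transition state go along with the barrier?

In this pair the lower barrier in electronic energy above the reactant at its lowest located minimum at ωB97M-V/def2-TZVP//B3LYP-D3(BJ)/def2-SVP in the gas phase goes with the more negative charge on O4 at the transition state.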